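The reaction as drawn, `[CH:1]#[N+:5][CH2-:4].C[C:7]#[C:2]c1cccc(Cl)c1>>C[C:7]1=[C:2](c2cccc(Cl)c2)[CH:1]=[N:5][CH2:4]1`, has a hydrogen on C1, two hydrogens on C4, a methyl group on C7 and a chlorophenyl ring on C2. The step drawn here, read from left to right, is a 1,3-dipolar cycloaddition of a nitrile ylide to an alkyne.

What are the two molecules on the left? The nitrile ylide `[CH:1]#[N+:5][CH2-:4]` is a chain of three heavy atoms, C1, N5 and C4, with the nitrogen in the middle; N5 carries the formal positive charge and C4 the formal negative charge. The alkyne `C[C:7]#[C:2]c1cccc(Cl)c1` has its triple bond between C7 and C2, and the chlorine on its benzene ring stands meta to the ring carbon joined to C2.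

What stands on the right? The product `C[C:7]1=[C:2](c2cccc(Cl)c2)[CH:1]=[N:5][CH2:4]1` is one neutral molecule with a five-membered ring made of C1, C2, C7, C4 and N5.

Which bonds are new? C1-C2 forms, joining the end of the ylide that bears one hydrogen to the alkyne carbon that bears the chlorophenyl ring. C4-C7 forms, joining the methylene end to the alkyne carbon that bears the methyl group.

Which bonds are gone? No pair of atoms bonded on the left comes apart on the right. C2-C7 drops from a triple to a double bond. The carbon-nitrogen triple bond of the ylide is a double bond in the product.

The comparison is of electronic energies in the gas phase; by reaction energy is meant the difference between the separate, relaxed molecules of the two sides; the geometries come from B3LYP-D3(BJ)/def2-SVP and stay the same at both levels. At B3LYP/def2-SVP this step's reaction energy is -81.7 kcal/mol; at B3LYP-D3(BJ)/def2-SVP it is -89.4 kcal/mol; that is a shift of -7.7 kcal/mol. Over 296 counted steps of this class, the median shift is -7.3 kcal/mol, with eight of ten between -9.4 kcal/mol and -5.8 kcal/mol; this step is among those counted and lies inside that span. As to a further step of the class, its reaction energy at B3LYP/def2-SVP less 7.3 kcal/mol stands for the one at B3LYP-D3(BJ)/def2-SVP, usually to within 2.1 kcal/mol, as far as that span reaches from the median; it is the shift's spread that the margin measures: how near either level comes to the true value is another matter. Applied to this step, the rule turns -81.7 kcal/mol into -89.0 kcal/mol (less 7.3 kcal/mol); the calculation at B3LYP-D3(BJ)/def2-SVP has -89.4 kcal/mol, a gap of 0.4 kcal/mol, inside the margin.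

How often such an estimate holds was counted on some computed cases of the class; for further cases it may hold less often.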